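Seeing `c1ccc(NC(Nc2cccc(c2)/[CH:8]=[CH:3]/C(=O)C[C@H]2[C@H](O)[C@@H](O)[C@@H](CO2)O)=O)cc1.[cH:9]1[cH:7][cH:2][cH:5]o1>>[C@@H]1(O)[C@H]([C@@H](CO[C@H]1CC(=O)[C@@H:3]1[C@@H:8](c2cccc(NC(=O)Nc3ccccc3)c2)[C@H:9]2[CH:7]=[CH:2][C@@H:5]1O2)O)O`, the forecaster thought that the furan should be a poor diene, because reaction would cost it the stabilisation of its ring. The forecaster was shown the structures, the bonds that change, the method and the questions, but no number. What can anyone read off the drawing? C8-C9 and C3-C5 are the two bonds that form. C9 and C5 are the furan carbons beside its oxygen; C8 and C3 are the alkene carbons, with the aryl ring on C8 and the carbonyl group on C3. In the product that oxygen bridges C9 and C5, the C3-C8 double bond has become a single bond, and a double bond joins C7 and C2.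

What has to be known next is how hard the step is. How much help could the alkene bring? The forecaster judged that the ketone should activate it only moderately. It argued that the aryl group on C8 would work against reaction, since its conjugation with the alkene should be lost at the saddle point. It reasoned that a disubstituted alkene should be less reactive than a simple vinyl ketone. The forecaster assumed that the gas phase would offer no polar stabilisation, and that no catalyst would lend a hand. The forecaster inferred a barrier from these points.

And what of the two new bonds: would they be equal at the saddle point? The forecaster reasoned that the ketone would polarise the alkene and make C8 the electrophilic end. It expected C9 to bond to C8 first, and expected charge to build on C3 and the carbonyl group. That should favour a shorter C8-C9 and a longer C3-C5. The forecaster thought the aryl group on C8 would reduce this imbalance, since it would favour radical or cation character at C8 if C3 bonded first. The imbalance should therefore be moderate. The forecaster inferred a length for each bond from this.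

Now the calculation. The drawing shows a Diels-Alder reaction. The origin of both energies and geometries is the neural network potential OrbMol v2. The potential was fitted to ωB97M-V/def2-TZVPD. Energies and geometries both carry a correction from a small network trained on related steps at the potential's target DFT level. In what comes next, the scale is gas-phase electronic energy, from the two partners' complex.

What is the barrier, then? The calculated step has a 24.0 kcal/mol barrier. The blind guess of 27.0 kcal/mol for the barrier came out 3.0 kcal/mol too high. What does the step return overall? The balance comes out as an energy of reaction of -2.1 kcal/mol between the minima at either end. Only one starting conformer and arrangement of the partners was followed.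

Next the bonds. GFN2-xTB yielded both the charges and the Wiberg bond orders. How far have the two new bonds come? They show a bond order of 0.44 for C8-C9 in the transition structure and a bond order of 0.27 for C3-C5. What remains of the alkene link? The calculation places a bond order of 1.36 for C3-C8. And inside the furan ring? There stand a bond order of 1.26 for C9-C7, a bond order of 1.56 for C7-C2 and a bond order of 1.32 for C2-C5.

Which lengths mark a finished bond? They come out as C8-C9 measuring 1.57 Å at the product end and C3-C5 measuring 1.57 Å at the path's end. Now the saddle point itself, one bond at a time. The computed structure has C8-C9 measuring 1.97 Å at the saddle. The guess of 2.10 Å for C8-C9 came out 0.13 Å too long. The other new bond has C3-C5 measuring 2.27 Å at the saddle point. The forecast of 2.36 Å for C3-C5 was 0.09 Å too long. The carbonyl group on the alkene lies away from the diene (exo), and the other approach is not told here.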